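You asked: when this azide meets this alkyne, which end goes to which, and how high is each barrier?

Let us begin with the two molecules as drawn. The azide is `C[N:6]=[N+:4]=[N-:2]`. Its three nitrogens form a chain: N6 at one end carries the methyl group, N4 in the middle carries the formal positive charge, and N2 at the other end carries the formal negative charge and no substituent. The alkyne is `O=[N+]([O-])c1cccc(C[C:3]#[CH:1])c1`. Its triple bond joins C1 and C3. C1 is the terminal carbon with its hydrogen, and C3 bears a methylene group, which links it to a benzene ring with a nitro group in the meta position. So each molecule has two different ends, one with a substituent and one without, and that is what opens the fork.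

There are two ways of pairing the ends. In the substituted carbon at substituted nitrogen path, C3 goes to N6 and C1 goes to N2: `C[N:6]=[N+:4]=[N-:2].O=[N+]([O-])c1cccc(C[C:3]#[CH:1])c1>>C[n:6]1[n:4][n:2][cH:1][c:3]1Cc1cccc([N+](=O)[O-])c1`. The new bonds here are N6-C3 and N2-C1, and the product `Cn1nncc1Cc1cccc([N+](=O)[O-])c1` has the methyl-bearing nitrogen bonded directly to the carbon with the methylene group. In the substituted carbon at terminal nitrogen path, the pairing is crossed: `C[N:6]=[N+:4]=[N-:2].O=[N+]([O-])c1cccc(C[C:3]#[CH:1])c1>>C[n:6]1[n:4][n:2][c:3](Cc2cccc([N+](=O)[O-])c2)[cH:1]1`. The new bonds are N6-C1 and N2-C3, and in `C[n:6]1[cH:1][c:3](Cc2cccc([N+](=O)[O-])c2)[n:2][n:4]1` the methyl-bearing N6 is bonded to C1, which carries its hydrogen. The ring in each product has five atoms. As drawn, no bond breaks on either path.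

That leaves some questions open. What do the two new bonds look like at each transition state? Is one of them in front of its partner? How high is each barrier, and which path has the lower one?

For following the new bonds along each path, the bond orders are of Wiberg's kind, in the IAO basis, at B3LYP-D3(BJ)/def2-SVP. One saddle point shows lengths of 2.23 Å for N6-C3 and 2.11 Å for N2-C1 at the transition state of the substituted carbon at substituted nitrogen path. At that geometry, N6-C3 stands at 21% of its change in bond order, and N2-C1 stands at 24% of its change in bond order. The crossed pairing has its own saddle point, which shows lengths of 2.19 Å for N6-C1 and 2.20 Å for N2-C3 at the transition state of the substituted carbon at terminal nitrogen path. At that geometry, N6-C1 stands at 22% of its change in bond order, and N2-C3 stands at 21% of its change in bond order.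

Now the energies. Unless the sentence names something else, read every energy as electronic energy at ωB97M-V/def2-TZVP on geometries from B3LYP-D3(BJ)/def2-SVP in the gas phase and every barrier as measured from the separated molecules. How high is each barrier? In the calculation, from the substituted carbon at substituted nitrogen path to the substituted carbon at terminal nitrogen path the barrier in electronic energy above the separated molecules at ωB97M-V/def2-TZVP//B3LYP-D3(BJ)/def2-SVP in the gas phase goes up by 1.8 kcal/mol, from 18.2 kcal/mol to 20.0 kcal/mol. As for the fork itself, the substituted carbon at substituted nitrogen path is favoured over the substituted carbon at terminal nitrogen path, of the paths computed.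

What sets the two saddle points apart? Take one question at a time. Are the two distances within a path alike? N2-C1 at the transition state of the substituted carbon at substituted nitrogen path, 2.11 Å, is shorter than N6-C3, 2.23 Å. For the crossed pairing, N6-C1 at the transition state of the substituted carbon at terminal nitrogen path, 2.19 Å, and N2-C3, 2.20 Å, are about the same. Is either new bond in front of its partner when bond order is the measure? At the transition state of the substituted carbon at substituted nitrogen path, N2-C1 and N6-C3 are about equally far along. Likewise, at the transition state of the substituted carbon at terminal nitrogen path, N6-C1 and N2-C3 are about equally far along. Where do the saddle points stand along the reaction? The transition state is early in both paths.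

Turning to the products, the reaction energy in electronic energy between the separate, relaxed molecules of the two sides at ωB97M-V/def2-TZVP//B3LYP-D3(BJ)/def2-SVP in the gas phase on the substituted carbon at substituted nitrogen path, -76.3 kcal/mol, and that on the substituted carbon at terminal nitrogen path, -76.7 kcal/mol, are about the same. Another pair of barriers comes from the method that gave the geometries: the barrier in electronic energy above the separated molecules at B3LYP-D3(BJ)/def2-SVP in the gas phase on the substituted carbon at terminal nitrogen path, 13.9 kcal/mol, is higher than that on the substituted carbon at substituted nitrogen path, 12.1 kcal/mol.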